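In `CC(=O)/[CH:1]=[CH:6]/[CH:5]=[CH2:8]` an acetyl group sits on C1, at one end of the carbon chain C1, C6, C5, C8, and C8 is an unsubstituted methylene end. In `COC(=O)C[CH:3]=[O:7]` the aldehyde carbon C3 carries a methylene group that links it to the ester group. The two molecules combine as `CC(=O)/[CH:1]=[CH:6]/[CH:5]=[CH2:8].COC(=O)C[CH:3]=[O:7]>>COC(=O)C[C@H:3]1[CH2:8][CH:5]=[CH:6][C@H:1](C(C)=O)[O:7]1`. As drawn, from left to right, this step is a hetero-Diels-Alder reaction of a diene with a heterodienophile. Two bonds form, C8-C3 and C1-O7. C3-O7 drops to a single bond, C8-C5 drops to a single bond and C6-C1 drops to a single bond, while C5-C6 rises to a double bond. The drawn product is a ring of six atoms, with the acetyl group on C1 and the ester-bearing chain on C3, both next to O7. The path discussed here passes through an exo transition state, with the acetyl carbonyl group s-trans to the C6-C1 double bond.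

The forecaster reasoned that the acetyl group on C1 would lower the nucleophilic character of the diene. It reasoned that the aldehyde would be an electron-poor partner with no help from the ester group. The forecaster expected a weak interaction between frontier orbitals since neither partner would donate well. It thought that a carbonyl pi bond would be reluctant to act as a dienophile with no acid to polarize it. The forecaster expected the reaction to run downhill by less than an all-carbon cycloaddition since the carbonyl pi bond would be the strongest bond lost. It expected the lost conjugation between the acetyl group and the diene to cost a little extra.

Unless the sentence names something else, read every energy as electronic energy at ωB97M-V/def2-TZVP on geometries from B3LYP-D3(BJ)/def2-SVP in the gas phase and every barrier as measured from the separated molecules. The calculation finds a barrier that comes to 24.1 kcal/mol in electronic energy above the separated molecules at ωB97M-V/def2-TZVP//B3LYP-D3(BJ)/def2-SVP in the gas phase. The blind forecast of 30.0 kcal/mol for the barrier in electronic energy above the separated molecules at ωB97M-V/def2-TZVP//B3LYP-D3(BJ)/def2-SVP in the gas phase lies 5.9 kcal/mol over the calculated value.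

Zero-point energy is the vibrational energy that a molecule keeps even in its lowest vibrational state. Its inclusion brings a barrier that comes to 26.9 kcal/mol in electronic energy with zero-point energy above the separated molecules at ωB97M-V/def2-TZVP//B3LYP-D3(BJ)/def2-SVP in the gas phase. Enthalpy brings a barrier that comes to 25.6 kcal/mol in enthalpy above the separated molecules at ωB97M-V/def2-TZVP//B3LYP-D3(BJ)/def2-SVP in the gas phase. The step to free energy leads to a barrier that comes to 42.2 kcal/mol in free energy (harmonic, 1 atm) above the separated molecules at ωB97M-V/def2-TZVP//B3LYP-D3(BJ)/def2-SVP in the gas phase. Treating the low modes after Grimme gives a barrier that comes to 42.3 kcal/mol in free energy (low modes after Grimme, 1 atm) above the separated molecules at ωB97M-V/def2-TZVP//B3LYP-D3(BJ)/def2-SVP in the gas phase. A change of standard state leads to a barrier that comes to 40.3 kcal/mol in free energy (harmonic, 1 M) above the separated molecules at ωB97M-V/def2-TZVP//B3LYP-D3(BJ)/def2-SVP in the gas phase. With both changes in place, the saddle point stands at a barrier that comes to 40.4 kcal/mol in free energy (low modes after Grimme, 1 M) above the separated molecules at ωB97M-V/def2-TZVP//B3LYP-D3(BJ)/def2-SVP in the gas phase.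

Single-point energies on the same geometries extend the comparison across functionals: the barrier in electronic energy above the separated molecules in the gas phase, always with the saddle point and the minima on both sides as optimised at B3LYP-D3(BJ)/def2-SVP, comes to 17.0 kcal/mol at B3LYP-D3(BJ)/def2-SVP, 24.9 kcal/mol at M06-2X/def2-TZVP, 20.3 kcal/mol at PBE0-D3(BJ)/def2-TZVP and 24.1 kcal/mol at ωB97M-V/def2-TZVP. With B3LYP-D3(BJ)/def2-SVP as the reference, M06-2X/def2-TZVP//B3LYP-D3(BJ)/def2-SVP gives a barrier, counted from the separated molecules, that is 7.9 kcal/mol higher, in electronic energy in the gas phase. With B3LYP-D3(BJ)/def2-SVP as the reference, PBE0-D3(BJ)/def2-TZVP//B3LYP-D3(BJ)/def2-SVP gives a barrier, counted from the separated molecules, that is 3.3 kcal/mol higher, in electronic energy in the gas phase.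

Two continuum treatments of each of two solvents complete the comparison. The barrier, counted from the separated molecules, rises by 2.1 kcal/mol on the way from the gas phase into a conductor-like polarizable continuum model of toluene, at B3LYP-D3(BJ)/def2-SVP, in electronic energy; likewise, the barrier, counted from the separated molecules, rises by 2.6 kcal/mol on the way from the gas phase into the SMD (solvation model based on density) continuum model of toluene, at B3LYP-D3(BJ)/def2-SVP, in electronic energy. The barrier, counted from the separated molecules, rises by 3.6 kcal/mol on the way from the gas phase into a conductor-like polarizable continuum model of acetonitrile, at B3LYP-D3(BJ)/def2-SVP, in electronic energy; likewise, the barrier, counted from the separated molecules, rises by 3.5 kcal/mol on the way from the gas phase into the SMD (solvation model based on density) continuum model of acetonitrile, at B3LYP-D3(BJ)/def2-SVP, in electronic energy.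

The path ends with a reaction energy of -21.5 kcal/mol in electronic energy between the minima at the two ends of the path at ωB97M-V/def2-TZVP//B3LYP-D3(BJ)/def2-SVP in the gas phase. The geometry's own level gives a reaction energy of -16.8 kcal/mol in electronic energy between the minima at the two ends of the path at B3LYP-D3(BJ)/def2-SVP in the gas phase. The calculation also yields a reaction energy of -28.5 kcal/mol in electronic energy between the separate, relaxed molecules of the two sides at ωB97M-V/def2-TZVP//B3LYP-D3(BJ)/def2-SVP in the gas phase. The blind forecast of -14.0 kcal/mol for the reaction energy in electronic energy between the separate, relaxed molecules of the two sides at ωB97M-V/def2-TZVP//B3LYP-D3(BJ)/def2-SVP in the gas phase lies 14.5 kcal/mol over the calculated value.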